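As drawn, the reactant `[H]/[N:2]=[C:3]1\[O:9][C:5](=O)[CH:8]=[CH:6]1` is a five-membered ring made up of C3, O9, C5, C8 and C6. C3 carries an exocyclic imine nitrogen, N2, which bears one hydrogen. C5 carries an exocyclic carbonyl oxygen and is joined to the ring oxygen O9. C8 and C6 are the two alkene carbons, each with one hydrogen; C6 is the neighbour of C3 and C8 the neighbour of C5. The product `O=[C:5]=[CH:8][C@@H:6]1[NH:2][C:3]1=[O:9]` holds a three-membered ring of N2, C3 and C6, with O9 now the carbonyl oxygen on C3 and a ketene chain running from C6 through C8 to C5.

Two bonds change as drawn. N2-C6 forms. C5-O9 breaks. Around them the drawing is rearranged: C6-C8 drops to a single bond, C8-C5 rises to a double bond, C3-O9 rises to a double bond, and N2-C3 drops to a single bond. The reacting atoms form a ring of six at the transition state.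

What would one expect from these structures alone? The forecaster reasoned that the product, a small ring carrying a ketene, should lie high above the flat conjugated reactant, so the transition state should sit close to the product side. The forecaster judged the imine nitrogen to be a weak nucleophile and C6 a poorly activated carbon, so that attack there should be costly. It therefore expected the bond to the ring oxygen to loosen first, with the nitrogen expected to close onto the alkene carbon afterwards. The forecaster pictured a path that would pass through a single transition state in two stages, stretching and then closure. The forecaster also reasoned that the loss of conjugation and the cost of the small ring should make the barrier very high.

Two conventions are needed for the walk along the path: bond orders are Wiberg bond orders in the IAO basis, and unless something else is named, an energy here is an electronic energy at B3LYP-D3(BJ)/def2-SVP in the gas phase, and a barrier is counted from the minimum at the reactant end of the path.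

The place to look in the middle of the path is the pair of contacts on either side of the ring, the oxygen leaving C5 and the nitrogen facing C6. The calculation gives the following state of the molecule: 50% into the stretch of the path in which the bonds change, the electronic energy at B3LYP-D3(BJ)/def2-SVP in the gas phase stands at 51.0 kcal/mol above the minimum at the reactant end of the path; N2-C6 is 2.18 Å long (bond order 0.20), C5-O9 is 2.40 Å long (0.21).

Where does the summit lie? According to the calculation, the transition state lies at 77% of the stretch of the path in which the bonds change. On this matter, the blind forecast that the transition state would be late holds: judged by how far the bond changes have come, the transition state is late. The climb comes out in the calculation as a barrier of 57.8 kcal/mol in electronic energy above the minimum at the reactant end of the path at B3LYP-D3(BJ)/def2-SVP in the gas phase. With the same geometries, the calculation gives a barrier of 60.1 kcal/mol in electronic energy above the minimum at the reactant end of the path at ωB97M-V/def2-TZVP//B3LYP-D3(BJ)/def2-SVP in the gas phase. On the height, the blind forecast of 50.0 kcal/mol for the barrier in electronic energy above the minimum at the reactant end of the path at B3LYP-D3(BJ)/def2-SVP in the gas phase came out 7.8 kcal/mol too low.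

Beyond the summit the thing to watch is the closing three-membered ring. At the end of the stretch the calculation finds that 100% into the stretch of the path in which the bonds change, the electronic energy at B3LYP-D3(BJ)/def2-SVP in the gas phase stands at 52.1 kcal/mol above the minimum at the reactant end of the path; N2-C6 is 1.63 Å long (bond order 0.80), C5-O9 is 2.92 Å long (0.02).

Do the two bonds change together or one after the other? On the sequence, the blind forecast that C5-O9 would change before N2-C6 along the path holds: along the path N2-C6 lags behind C5-O9. As to the form of the path, the forecast that the path would run in two stages does not hold: along the path the bonds change in one stage.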